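The labelled atoms in `CCS[C@H]1C[C@@H:3]2[CH:8]=[C:4](C(=O)OC)[C@H:6]1[O:7][C:5]2=O>>CCS[C@H]1C[CH:3]=[CH:8][C:4](C(=O)OC)=[CH:6]1.O=[C:5]=[O:7]` name the bonds that have to be made and broken. The starting material is built on a six-membered carbon ring that runs through C3, C8, C4 and C6, then through the carbon bearing the ethylthio group and a methylene carbon back to C3. A two-atom link spans that ring: C5 is joined to C3, O7 is joined to C6, and C5 and O7 are joined to each other. C5 also holds a carbonyl oxygen by a double bond. C8 and C4 share the ring's double bond, with C8 bearing a hydrogen and C4 the methyl ester group. In the reaction C3-C5 breaks and C6-O7 breaks, and no pair of atoms that stood apart becomes bonded. C5 departs with both its oxygens as carbon dioxide, and O7-C5 rises to a double bond. The carbon ring left behind is new in its two double bonds: C3-C8 rises to a double bond, C4-C6 rises to a double bond, and C8-C4 drops to a single bond, leaving C3 and C6 each with one hydrogen and no link to C5 or O7. We have computed 57 reactions of this reaction's class ourselves and counted them into a card (the numbers of one class's reactions, counted together); as drawn, each of them is a retro-Diels-Alder loss of carbon dioxide from the bicyclic adduct of a 2-pyrone and an alkene; they all start from the adduct of 2-pyrone, methyl 2-pyrone-3-carboxylate or methyl 2-pyrone-5-carboxylate, and a monosubstituted alkene. Energies are electronic energies at ωB97M-V/def2-TZVP//B3LYP-D3(BJ)/def2-SVP in the gas phase; a barrier counts from the minimum at the reactant end of the path. Eight of ten barriers of the card lie between 35.9 kcal/mol and 39.8 kcal/mol; the median is 38.5 kcal/mol. With each member left out in turn, the median of the others misses its barrier by 1.1 kcal/mol on the mean and comes within two kcal/mol for 81% of them. The estimate for this reaction is 38.4 kcal/mol: the median of the members beside it. This reaction's barrier from the calculation itself is 38.9 kcal/mol. Of the card's barriers eight in ten fill a range, and this one lies inside it. The estimate came out 0.5 kcal/mol too low, a miss smaller than the card's mean error of 1.1 kcal/mol. At the saddle point, the card has C3-C5 between 1.79 Å and 1.84 Å in eight of ten reactions and estimates 1.83 Å; calculated: 1.83 Å; the card has C6-O7 between 2.12 Å and 2.19 Å in eight of ten reactions and estimates 2.14 Å; calculated: 2.13 Å.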